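How high is the barrier of this step, when one saddle point can be quoted as several numbers?

Let us start from the drawing: `Cl/[CH:8]=[CH:3]/[CH:7]=[CH2:1].Fc1cc(F)cc(C[CH:5]=[O:9])c1>>Fc1cc(F)cc(C[C@H:5]2[CH2:1][CH:7]=[CH:3][C@@H:8](Cl)[O:9]2)c1`. Chlorine sits on C8, at one end of the four-carbon chain, and the other end, C1, is a bare methylene. C5 is the aldehyde carbon, double-bonded to O9. It also carries a hydrogen and a methylene link to a benzene ring with two fluorines. Two bonds form, C1-C5 and C8-O9. That closes a six-membered ring containing O9, and in the product C8 carries both the chlorine and O9. C5-O9, C1-C7 and C3-C8 each drop to a single bond, and C7-C3 rises to a double bond.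

As drawn, from left to right, this step is a hetero-Diels-Alder reaction of a diene with a heterodienophile.

From these structures the forecaster reasoned that the aldehyde would be a weak partner for this diene. It thought that the carbonyl lacked a strong acceptor in conjugation and that the diene lacked a donor. It expected the barrier to reflect this missing activation. The forecaster reasoned that exchanging a carbon-carbon pi bond and a carbon-oxygen pi bond for two new single bonds would release energy. It expected the strength of the carbon-oxygen pi bond and the lost conjugation of the diene to limit that release.

Now for a number, and first its convention: unless something else is named, barriers are counted from the separated molecules and given in electronic energy, in the gas phase, at ωB97M-V/def2-TZVP//B3LYP-D3(BJ)/def2-SVP. For the endo saddle point, the calculation gives a barrier of 21.7 kcal/mol above the separated molecules, in electronic energy at ωB97M-V/def2-TZVP//B3LYP-D3(BJ)/def2-SVP in the gas phase.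

The blind forecast of 30.0 kcal/mol for the barrier in electronic energy above the separated molecules at ωB97M-V/def2-TZVP//B3LYP-D3(BJ)/def2-SVP in the gas phase turned out 8.3 kcal/mol too high.

Now keep the saddle point and change the kind of energy. The first correction is zero-point energy, which brings us to a barrier of 24.2 kcal/mol above the separated molecules, in electronic energy with zero-point energy at ωB97M-V/def2-TZVP//B3LYP-D3(BJ)/def2-SVP in the gas phase. Enthalpy comes next, with a barrier of 23.0 kcal/mol above the separated molecules, in enthalpy at ωB97M-V/def2-TZVP//B3LYP-D3(BJ)/def2-SVP in the gas phase. The harmonic free energy stands at a barrier of 38.7 kcal/mol above the separated molecules, in free energy (harmonic, 1 atm) at ωB97M-V/def2-TZVP//B3LYP-D3(BJ)/def2-SVP in the gas phase. Treating the low modes after Grimme yields a barrier of 39.3 kcal/mol above the separated molecules, in free energy (low modes after Grimme, 1 atm) at ωB97M-V/def2-TZVP//B3LYP-D3(BJ)/def2-SVP in the gas phase.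

One choice remains. The standard state of a free energy for dissolved species is the reference concentration at which every species is counted, a fixed molarity in place of a fixed gas pressure. Placed in that state, the harmonic treatment comes to a barrier of 36.8 kcal/mol above the separated molecules, in free energy (harmonic, 1 M) at ωB97M-V/def2-TZVP//B3LYP-D3(BJ)/def2-SVP in the gas phase. The low-mode treatment comes to a barrier of 37.4 kcal/mol above the separated molecules, in free energy (low modes after Grimme, 1 M) at ωB97M-V/def2-TZVP//B3LYP-D3(BJ)/def2-SVP in the gas phase.

Now, where does the step lead? The path closes with a -23.0 kcal/mol reaction energy between the minima at the two ends of the path, in electronic energy at ωB97M-V/def2-TZVP//B3LYP-D3(BJ)/def2-SVP in the gas phase. The geometry level has a -21.9 kcal/mol reaction energy between the minima at the two ends of the path, in electronic energy at B3LYP-D3(BJ)/def2-SVP in the gas phase. The separated species show a -32.0 kcal/mol reaction energy between the separate, relaxed molecules of the two sides, in electronic energy at ωB97M-V/def2-TZVP//B3LYP-D3(BJ)/def2-SVP in the gas phase.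

The blind forecast of -19.0 kcal/mol for the reaction energy in electronic energy between the separate, relaxed molecules of the two sides at ωB97M-V/def2-TZVP//B3LYP-D3(BJ)/def2-SVP in the gas phase turned out 13.0 kcal/mol too high.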